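`C1CC1[CH2:3][OH:7].C[C:9](C(F)(F)F)=[O:2]>>C1CC1[CH:3]=[O:7].C[C@H:9](C(F)(F)F)[OH:2]`

`Fc1cc(F)cc([CH2:3][OH:7])c1.C[C:9](C(F)(F)F)=[O:2]>>Fc1cc(F)cc([CH:3]=[O:7])c1.C[C@@H:9](C(F)(F)F)[OH:2]`

One class holds both reactions shown: taken from left to right as drawn, either one is an uncatalysed transfer of two hydrogens from an alcohol to a carbonyl group.

Same in both reactions: the ketone on the left-hand side, with a methyl group and a trifluoromethyl group on its carbonyl carbon C9, which is double-bonded to O2. Also shared is the reacting end of the alcohol beside it: a methylene carbon C3 bearing H3 and joined to O7, which bears H7. So the left-hand side of the cyclopropyl member is this ketone plus the primary alcohol with a cyclopropyl group on C3, and the left-hand side of the 3,5-difluorophenyl member is this ketone plus the primary alcohol with a 3,5-difluorophenyl group on C3. On the right-hand side of each stand an aldehyde, made from the primary alcohol, and a secondary alcohol, made from the ketone. H3-C9 is a new bond and H7-O2 is a new bond. H3-C3 is lost and O7-H7 is lost. C3-O7 rises to a double bond, and C9-O2 drops to a single bond. The one group changed is the group on C3: cyclopropyl in one member, 3,5-difluorophenyl in the other. It sits on C3 on both sides, attached through a ring carbon, on the alcohol carbon at left and the aldehyde carbon at right. The two fluorines of the 3,5-difluorophenyl member stand further off, each two ring bonds from that ring carbon.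

For both members the reaction energy is taken between the separate, relaxed molecules of the two sides, right-hand side less left-hand side; reaction energies are ranked with their signs, the more negative being the lower, and not ranked at 1.0 kcal/mol or less apart; reactants and products keep their gas-phase structures, and the solvent model is applied to these in a single-point calculation; neither the kind of energy nor the level changes: each number is an electronic reaction energy at B3LYP-D3(BJ)/def2-SVP.

In the gas phase, -8.5 kcal/mol is computed as the reaction energy of the cyclopropyl member, -7.9 kcal/mol as that of the 3,5-difluorophenyl member: a difference of 0.6 kcal/mol, too close to call.

In a conductor-like polarizable continuum model of acetonitrile the cyclopropyl member shows a reaction energy of -8.8 kcal/mol, the 3,5-difluorophenyl member one of -7.6 kcal/mol; the two differ by 1.2 kcal/mol, with the cyclopropyl member the lower.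

Run the 3,5-difluorophenyl member's reaction forwards and the cyclopropyl member's backwards, on paper: the energy of that exchange is the 3,5-difluorophenyl member's reaction energy less the cyclopropyl member's.

Between the gas phase and the conductor-like model of acetonitrile the shifts in reaction energy are -0.3 kcal/mol for the cyclopropyl member, +0.3 kcal/mol for the 3,5-difluorophenyl member; the difference reads +0.6 kcal/mol in the gas phase and +1.2 kcal/mol in the conductor-like model of acetonitrile and so changes by 0.6 kcal/mol.

From 215 reactions of this class 242 pairs were formed and counted: one reaction energy shifts by 0.8 kcal/mol and a pair's difference by 0.5 kcal/mol (median sizes); in eight pairs out of ten the difference changes by 1.1 kcal/mol at most; a lower member can be named in the gas phase in 153 pairs: in the conductor-like model of acetonitrile the same member is lower in 143, the other in none, and the call is too close in 10; this pair is one of the pairs counted for the class.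

Given a further pair from this class, carry the difference in the gas phase over unchanged; eight times out of ten the difference in the conductor-like model of acetonitrile lies within 1.1 kcal/mol of that; of the 153 ranked pairs the ranking survives in 143; one reaction energy alone shifts by 0.8 kcal/mol in the median, more than the 0.5 kcal/mol of a difference but short of double; whether the continuum model is right in itself, these counts do not say.

The rule, applied to this pair, misses by 0.6 kcal/mol, within the 1.1 kcal/mol allowed; and a ranking is possible in the conductor-like model of acetonitrile (the cyclopropyl member lower) but not in the gas phase.

How often such an estimate holds was counted on some computed cases of the class; for further cases it may hold less often.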